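`[CH2:8]=[S+:3][O-:2].FC(F)(F)c1ccc([C:6]#[CH:5])cc1`

Two bonds to make here, C8-C5 and O2-C6, and none to break, on this drawing: `[CH2:8]=[S+:3][O-:2].FC(F)(F)c1ccc([C:6]#[CH:5])cc1>>FC(F)(F)c1ccc([C:6]2=[CH:5][CH2:8][S:3][O:2]2)cc1`.

As drawn, from left to right, this step is a 1,3-dipolar cycloaddition of a sulfine (a thiocarbonyl oxide) to an alkyne.

The left side holds two molecules. The sulfine is a chain of three heavy atoms: C8 is a methylene end with two hydrogens, double-bonded to S3, and S3 is singly bonded to O2. S3 carries the formal positive charge and O2 the formal negative charge. The alkyne has its triple bond between C5 and C6. C5 is the terminal carbon and carries one hydrogen. C6 carries a benzene ring, and the trifluoromethyl group stands on that ring para to C6.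

The right side holds one neutral molecule with no formal charges. C8-C5 is a new bond between the methylene end of the sulfine and the hydrogen-bearing alkyne carbon. O2-C6 is a new bond between the sulfine oxygen and the aryl-bearing alkyne carbon. C8-S3 drops to a single bond. C5-C6, a triple bond on the left, is drawn as a double bond on the right. The product has a five-membered ring made of C6, C5, C8, S3 and O2. In that ring, the sulfur is two-coordinate, bonded to the methylene carbon and to the oxygen. The ring's one carbon-carbon double bond has the aryl group at its oxygen-bearing end and a single hydrogen at its other end.

A reaction energy is the difference between the separate, relaxed molecules of the two sides; electronic energies in the gas phase are used throughout; only the level of the energy changes: the geometries are those of B3LYP-D3(BJ)/def2-SVP.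

At B3LYP/def2-SVP this step's reaction energy is -60.9 kcal/mol; at B3LYP-D3(BJ)/def2-SVP it is -66.5 kcal/mol: a shift of -5.6 kcal/mol.

In this class, with 679 steps counted, the same change of level shifts the reaction energy by -8.7 kcal/mol in the median, by -10.6 kcal/mol to -6.5 kcal/mol in eight of ten; this step is among those counted and lies over that span.

For a further step of this class, the class's rule gives its reaction energy at B3LYP-D3(BJ)/def2-SVP as the one at B3LYP/def2-SVP less 8.7 kcal/mol, give or take 2.2 kcal/mol, as far as that span reaches from the median; what the margin covers is the shift's spread among the counted steps, not the error of either level.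

On this step: -60.9 kcal/mol less 8.7 kcal/mol gives -69.6 kcal/mol; at B3LYP-D3(BJ)/def2-SVP the calculation gives -66.5 kcal/mol; 3.1 kcal/mol apart, outside the margin. The def2-SVP basis is too small for the bonds of oxidised sulfur. On the same geometries the more reliable ωB97M-V/def2-TZVP gives this step a reaction energy of -53.2 kcal/mol.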